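What changes in the step `O=c1c(OC2CCCC2)c(N2CCN(S(=O)(=O)C[CH2:1])CC2)cnn1-c1cccc(Cl)c1.COC(=O)[CH:5]=[CH2:9]>>COC(=O)[CH:5][CH2:9][CH2:1]CS(=O)(=O)N1CCN(c2cnn(-c3cccc(Cl)c3)c(=O)c2OC2CCCC2)CC1`, and how high is its barrier?

The answer begins with the drawn structures. C1 is a terminal methylene carbon that carries the unpaired electron; its neighbour is a second methylene carbon, joined to the sulfonyl group, whose sulfur is bonded to a ring nitrogen. In the methyl acrylate, C5 bears the ester group and one hydrogen, and C9 is the unsubstituted methylene end of the double bond. What happens here is an attack of a carbon radical on an alkene that carries an acceptor group. The new bond C1-C9 forms, and no bond breaks as drawn. C9-C5 becomes a single bond, and in the product the unpaired electron sits on C5, next to the ester group.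

Two geometric questions are open: how long is the forming bond at the saddle point, and how much has the double bond stretched there? The alkene in the reactants has C9-C5 measuring 1.33 Å at the path's start. The saddle point shows C1-C9 measuring 2.32 Å in the transition structure, alongside C9-C5 at 1.35 Å in the transition state. The product has C1-C9 at 1.55 Å at the product end, alongside C9-C5 at 1.48 Å at the end of the path.

How high does the barrier lie, and what is the reaction energy? A neural network potential named OrbMol v2 supplied energies and coordinates. For the energies, counting starts at the complex of the two partners, in gas-phase electronic energy. This addition has a barrier that comes to 9.3 kcal/mol. For the whole step the calculation shows a -25.5 kcal/mol reaction energy from the first minimum to the last. Only one starting conformer and arrangement of the partners was followed. The potential mimics ωB97M-V with def2-TZVPD.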